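How far along its path does the saddle point of this step lie, and where does that place it among the steps of its class?

Let us take it slowly. Start at the reactant end of the path, before any bond has started to change: there are two separate molecules, and nothing yet joins them. Written out with labels on the reacting atoms, the step is `CCC(=O)[C:8](=[O:9])[CH:3]=[C:1]=[O:10].C1C[C:7](=[O:2])C1>>CCC(=O)[C:8]1=[CH:3][C:1](=[O:10])[O:2][C:7]2(CCC2)[O:9]1`. As drawn, from left to right, this step is a [4+2] cycloaddition of an alpha-oxoketene with a carbonyl compound to a 1,3-dioxin-4-one.

Look at the partners one at a time. The open-chain partner, `CCC(=O)[C:8](=[O:9])[CH:3]=[C:1]=[O:10]`, holds a ketene unit: C1 is double-bonded to O10 and also to C3, and C3 bears one hydrogen. C3 is joined by a single bond to C8, a ketone carbon whose oxygen is O9. The remaining neighbour of C8 is a further carbonyl carbon, which carries an ethyl group. Read along the chain, O9, C8, C3 and C1 are linked by a double bond, a single bond and a double bond.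

The other partner, `C1C[C:7](=[O:2])C1`, is cyclobutanone. C7 is its carbonyl carbon and O2 its oxygen, and the two remaining neighbours of C7 are methylene carbons of a ring of four carbon atoms.

Now count the changes between the drawn structures. Two bonds form. O9-C7 forms, joining the ketone oxygen of the open-chain partner to the carbonyl carbon of cyclobutanone. C1-O2 forms, joining the ketene carbon to the oxygen of cyclobutanone. No bond breaks as drawn. C8-C3 rises to a double bond. O9-C8 drops to a single bond, C3-C1 drops to a single bond, and C7-O2 drops to a single bond. C1-O10 is drawn as a double bond on both sides.

The product, `CCC(=O)[C:8]1=[CH:3][C:1](=[O:10])[O:2][C:7]2(CCC2)[O:9]1`, has a six-membered ring made of C8, C3, C1, O2, C7 and O9. In that ring C1 is a carbonyl carbon bearing O10, and C3 still bears its hydrogen. C8 still carries the carbonyl group with its ethyl group. C7 now bears O2, O9 and the two methylene carbons of the four-membered ring, so that one atom is shared by both rings.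

A bond's progress is the share made of its change in Wiberg bond order from end to end of the path; the energies, electronic, in the gas phase, at B3LYP-D3(BJ)/def2-SVP, count from the complex of the two partners.

6.1 kcal/mol is the barrier, -19.3 kcal/mol the reaction energy.

The saddle point has O9-C7 at 2.20 Å (bond order 0.17) and C1-O2 at 1.86 Å (bond order 0.36).

The 136 steps of its class, computed alike, have a median of 24% for how far the two forming bonds have come at the saddle point, and eight of ten lie between 19% and 32%; here it is 27% on the mean: this step lies inside that span.

These steps split at their median reaction energy, -22.6 kcal/mol: the more downhill half has its saddle points at a median of 22%, the other half at 27%: in this class the bonds have come less far at the saddle points of the more downhill steps; this step is of the less downhill half.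

Three classes, computed alike and ordered by their median reaction energies, each with that median and, behind it, the median of how far the bonds have come at its saddle points: 180 steps of the kind a hydride shift from boron to carbon in the Lewis adduct of a borane and a carbonyl compound: -37.6 kcal/mol, 11%; this step's own class, 136 steps: -22.6 kcal/mol, 24%; 167 steps of the kind a [2+2] cycloreversion of a beta-lactone to a ketene and a carbonyl compound: +25.3 kcal/mol, 62%.

Eight of ten or more of the steps of this step's class keep within 8 points of its median; allow for as much on a next step of the class; less far the more downhill that next step is.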